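The ring in which the bonds change has six atoms, and the drawn step shows them: `CCO[C:2](=[CH2:1])[CH2:6][S:9][C:7]#[N:5]>>CCO[C:2]([CH2:1][N:5]=[C:7]=[S:9])=[CH2:6]`. The step drawn here, read from left to right, is a [3,3]-sigmatropic rearrangement of an allylic cyanate or thiocyanate to an isocyanate or isothiocyanate.

Start with the left side. C2 carries the ethoxy group and a double bond to C1, a methylene end. C6 hangs on C2 and holds S9, and S9 holds the cyano group, with C7 joined to N5 by a triple bond. The chain runs from N5 through C7, S9, C6 and C2 to C1, and the new bond closes it at the two ends. On the right side, N5-C1 forms and S9-C6 breaks. C6-C2 rises to a double bond, C2-C1 drops to a single bond, N5-C7 drops to a double bond and C7-S9 rises to a double bond. The ethyl group stays outside the ring and takes no part in the change.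

How high does the saddle point between these two structures stand? When a chemist quotes the barrier for this step, which number is meant? And how much does that number depend on what is counted and on the method used?

The setting, unless another is named: electronic energy, ωB97M-V/def2-TZVP//B3LYP-D3(BJ)/def2-SVP, the gas phase; a barrier is measured from the reactant at its lowest located minimum. For this rearrangement, the starting figure is a barrier above the reactant at its lowest located minimum, in electronic energy at ωB97M-V/def2-TZVP//B3LYP-D3(BJ)/def2-SVP in the gas phase that comes to 31.6 kcal/mol.

Now take the kinds of energy one at a time. Zero-point energy comes in here, and the calculation has a barrier above the reactant at its lowest located minimum, in electronic energy with zero-point energy at ωB97M-V/def2-TZVP//B3LYP-D3(BJ)/def2-SVP in the gas phase that comes to 31.2 kcal/mol. Enthalpy is next, with a barrier above the reactant at its lowest located minimum, in enthalpy at ωB97M-V/def2-TZVP//B3LYP-D3(BJ)/def2-SVP in the gas phase that comes to 30.6 kcal/mol. The free energy comes to a barrier above the reactant at its lowest located minimum, in free energy (harmonic, 1 atm) at ωB97M-V/def2-TZVP//B3LYP-D3(BJ)/def2-SVP in the gas phase that comes to 32.5 kcal/mol. What of the low modes? Their treatment brings a barrier above the reactant at its lowest located minimum, in free energy (low modes after Grimme, 1 atm) at ωB97M-V/def2-TZVP//B3LYP-D3(BJ)/def2-SVP in the gas phase that comes to 32.0 kcal/mol.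

The standard state of a free energy for a dissolved substance is the reference concentration, fixed by convention, at which that substance's free energy is quoted. With that choice, the two free energies are a barrier above the reactant at its lowest located minimum, in free energy (harmonic, 1 M) at ωB97M-V/def2-TZVP//B3LYP-D3(BJ)/def2-SVP in the gas phase that comes to 32.5 kcal/mol and a barrier above the reactant at its lowest located minimum, in free energy (low modes after Grimme, 1 M) at ωB97M-V/def2-TZVP//B3LYP-D3(BJ)/def2-SVP in the gas phase that comes to 32.0 kcal/mol.

What happens when the structures stay put and only the method changes? On the geometries optimised at B3LYP-D3(BJ)/def2-SVP, the saddle point's and those of the minima on both sides, the barrier in electronic energy above the reactant at its lowest located minimum in the gas phase comes to 22.6 kcal/mol at B3LYP-D3(BJ)/def2-SVP, 21.2 kcal/mol at B3LYP-D3(BJ)/6-31G(d), 23.2 kcal/mol at B3LYP-D3(BJ)/def2-TZVP, 29.8 kcal/mol at ωB97X-D/6-311+G(d,p) and 31.6 kcal/mol at ωB97M-V/def2-TZVP. Set beside the level of the geometry itself, the first comparison runs like this: from B3LYP-D3(BJ)/def2-SVP to B3LYP-D3(BJ)/6-31G(d)//B3LYP-D3(BJ)/def2-SVP the barrier, counted from the reactant at its lowest located minimum, falls by 1.4 kcal/mol; both barriers are in electronic energy in the gas phase. The second comparison keeps the same functional: from B3LYP-D3(BJ)/def2-SVP to B3LYP-D3(BJ)/def2-TZVP//B3LYP-D3(BJ)/def2-SVP the barrier, counted from the reactant at its lowest located minimum, moves by 0.6 kcal/mol, which counts as about the same; both barriers are in electronic energy in the gas phase. The third changes the functional as well: from B3LYP-D3(BJ)/def2-SVP to ωB97X-D/6-311+G(d,p)//B3LYP-D3(BJ)/def2-SVP the barrier, counted from the reactant at its lowest located minimum, rises by 7.2 kcal/mol; both barriers are in electronic energy in the gas phase.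

Last come the continuum solvents. Going from the gas phase to a conductor-like polarizable continuum model of acetonitrile at B3LYP-D3(BJ)/def2-SVP, in electronic energy, moves the barrier, counted from the reactant at its lowest located minimum, by 0.6 kcal/mol, which counts as about the same, and going from the gas phase to the SMD (solvation model based on density) continuum model of acetonitrile at B3LYP-D3(BJ)/def2-SVP, in electronic energy, moves the barrier, counted from the reactant at its lowest located minimum, by 0.6 kcal/mol, which counts as about the same. For the second solvent, going from the gas phase to a conductor-like polarizable continuum model of toluene at B3LYP-D3(BJ)/def2-SVP, in electronic energy, moves the barrier, counted from the reactant at its lowest located minimum, by 0.3 kcal/mol, which counts as about the same, and going from the gas phase to the SMD (solvation model based on density) continuum model of toluene at B3LYP-D3(BJ)/def2-SVP, in electronic energy, moves the barrier, counted from the reactant at its lowest located minimum, by 0.8 kcal/mol, which counts as about the same.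

Where does the step lead? The rearrangement shows a reaction energy of 1.1 kcal/mol between the minima at the two ends of the path, in electronic energy at ωB97M-V/def2-TZVP//B3LYP-D3(BJ)/def2-SVP in the gas phase. The step also shows a reaction energy of -7.3 kcal/mol between the minima at the two ends of the path, in electronic energy at B3LYP-D3(BJ)/def2-SVP in the gas phase.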